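Read the step with me: `C[C:2](C)=[O+:3][O-:4].CC(C)(CC#N)[SH:8]>>CC(C)(CC#N)[S:8][C:2](C)(C)[O:3][OH:4]`.

The step drawn here, read from left to right, is an addition of the S-H bond of a single thiol molecule across a carbonyl oxide, computed in the gas phase.

What sits on the reacting atoms? In the carbonyl oxide, C2 carries two methyl groups and a double bond to O3. O3 bears the positive formal charge, and O4, bonded to it, bears the negative one. In the thiol, S8 carries H8 and one carbon, and that carbon bears two methyl groups and a methylene group, which in turn carries the cyano group.

Which bonds are new on the product side? You find two: C2-S8 forms, and O4-H8 forms. Which bond is gone? S8-H8 breaks, and H8 passes from S8 to O4. C2-O3 drops to a single bond.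

And what stands on the right? One neutral molecule, with no formal charge on O3 or O4. S8 now sits between two carbons, C2 and the carbon of the thiol's side. C2 has four single bonds, and O4 ends the oxygen chain that starts at O3.

The energies are electronic, in the gas phase; the geometries come from B3LYP-D3(BJ)/def2-SVP and stay the same at both levels; by reaction energy is meant the difference between the separate, relaxed molecules of the two sides.

From B3LYP/def2-SVP to B3LYP-D3(BJ)/def2-SVP this step's reaction energy goes from -29.6 kcal/mol to -38.0 kcal/mol, a shift of -8.4 kcal/mol.

Over 92 counted steps of this class, the shift has its median at -8.5 kcal/mol; -9.9 kcal/mol to -7.4 kcal/mol holds eight of ten; this step, one of those counted, lies inside that span.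

Given a further step of the class, take 8.5 kcal/mol off its reaction energy at B3LYP/def2-SVP to estimate the one at B3LYP-D3(BJ)/def2-SVP; 1.4 kcal/mol is the margin, that span's farthest reach from its median; the margin tells how well the one level can stand in for the other in this class, not how accurate either is.

This step by the rule: -29.6 kcal/mol less 8.5 kcal/mol comes to -38.1 kcal/mol; at B3LYP-D3(BJ)/def2-SVP the calculation gives -38.0 kcal/mol, a gap of 0.1 kcal/mol, inside the margin; without the median shift the two values lie 8.4 kcal/mol apart.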